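Two ethyl groups and a nitrogen bearing a carbonyl group sit on the sulfur of the reactant in the reaction as drawn, `CC[S:7]([CH2:9][CH3:5])=[N:3]C(=O)c1ccncc1>>[CH2:5]=[CH2:9].CC[S:7][NH:3]C(=O)c1ccncc1`. As drawn, from left to right, this step is a syn elimination of a sulfilimine over five centres, the nitrogen taking the beta hydrogen, giving an alkene and a sulfenamide. The left side is a single molecule, `CC[S:7]([CH2:9][CH3:5])=[N:3]C(=O)c1ccncc1`, with no formal charge drawn on any atom. Its sulfur is S7. One of the two ethyl groups on S7 is the reacting one: its methylene carbon, C9, is bonded to S7, and its methyl carbon, C5, carries H5 and two further hydrogens. The nitrogen, N3, has no hydrogen on the left side; its carbonyl group leads on to a pyridine ring.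

The right side holds two molecules. One is ethene, `[CH2:5]=[CH2:9]`, built from C5 and C9 with two hydrogens on each carbon. The other is the sulfenamide `CC[S:7][NH:3]C(=O)c1ccncc1`, in which S7 has one ethyl group left and N3 bears the former H5. H5-N3 is the one new bond, while H5-C5 and C9-S7 are gone. C5-C9 rises to a double bond. The link between sulfur and nitrogen is drawn double on the left side and single on the right side.

A single level serves throughout, B3LYP-D3(BJ)/def2-SVP in the gas phase, for geometries and harmonic frequencies too; in this class one molecule becomes two; a reaction energy here is the product side's energy less the reactant side's, taken between the separate, relaxed molecules of the two sides; each species counts as an ideal gas at 1 atm, 298.15 K; what is called the entropy term is minus the temperature times the change of entropy: plus where entropy is lost, minus where it is gained. The electronic reaction energy of this step, 3.0 kcal/mol, becomes -10.7 kcal/mol in free energy: the correction amounts to -13.7 kcal/mol. -11.8 kcal/mol is the entropy term by itself: splitting one molecule into two trades vibration for translation and rotation; zero-point energy and thermal enthalpy make up the other -1.9 kcal/mol of the correction. Over all 8,900 computed steps in which one molecule becomes two, whatever their class, none larger than 27 non-hydrogen atoms, the corrections have their median at -15.2 kcal/mol; -17.1 kcal/mol to -13.4 kcal/mol holds four in five; for a similar step of a class not counted here the rule by the count of molecules says: take 15.2 kcal/mol off its electronic reaction energy; margin 1.9 kcal/mol. That margin comes from the steps counted, most of which lose a small molecule, and does not hold for every class: many steps that split a molecule take off about 18 kcal/mol. For the 95 steps counted in this class alone the correction has a median of -13.7 kcal/mol and spans -15.0 kcal/mol to -13.3 kcal/mol in four cases of five; this step's own correction lies inside that range. The class's own rule puts the reaction energy in free energy of a further step of the class at its electronic reaction energy less 13.7 kcal/mol, margin 1.3 kcal/mol, and at least four in five of the counted corrections lie that near the median; such a margin covers the correction alone and says nothing of how accurate either reaction energy is. For this step the count of molecules alone leads to -12.2 kcal/mol, the calculation to -10.7 kcal/mol: a gap of 1.5 kcal/mol, inside the count's margin of 1.9 kcal/mol. The class's rule on this step: 3.0 kcal/mol less 13.7 kcal/mol gives -10.7 kcal/mol, which is the computed value to the tenth; here the class's rule comes nearer.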